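Look at the reaction as drawn, `C=[C:8]=[O:3].C[C:5](F)=[C:7]=O>>C=[C:8]1[O:3][C:7](=O)[C@@:5]1(C)F`, and start with the groups that sit on the labelled atoms. C5 carries a methyl group and a fluorine atom, and a double bond joins it to C7. C7 carries an oxygen atom of its own, also by a double bond, and that oxygen has no label. In the other molecule, C8 stands between O3 and a methylene end, with a double bond on each side. What sits on that methylene end? Two hydrogens and nothing else. This ketene bears no substituent at all, whereas the other bears two, both on the same carbon, C5.

The step drawn here, read from left to right, is a [2+2] cycloaddition of two ketenes to a 4-alkylidene beta-lactone (the diketene type).

Now, which atoms meet? Read the labels on the right-hand side. The product holds a four-membered ring. Go round it and you pass C8, O3, C7 and C5, and then you are back at C8.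

Two bonds form. C5-C8 is a new carbon-carbon bond: it joins the carbon with the methyl group and the fluorine atom to the central carbon of the other ketene. C7-O3 is a new carbon-oxygen bond: it joins the oxygen of the unsubstituted ketene to the carbonyl carbon of its partner. Does anything break outright? No, the old bonds change their order. C5-C7 drops to a single bond. C8-O3 drops to a single bond.

What stands at each ring atom in the product? C8 keeps its methylene end, now joined by a double bond outside the ring. C7 keeps its unlabelled oxygen, as a carbonyl group outside the ring. O3 now has two single bonds, one to C8 and one to C7. C5 has four single bonds, to the methyl group, the fluorine atom, C7 and C8, and the product is drawn with one definite configuration at this carbon.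

The calculation traced the path from the saddle point down to both ends. How far have the two new bonds come at that saddle point, and where does this step stand among its like?

At B3LYP-D3(BJ)/def2-SVP in the gas phase: electronic energies, counted from the complex of the two partners; a bond's progress is the share made of its change in Wiberg bond order between the path's two ends. 18.1 kcal/mol up to the saddle point, -33.2 kcal/mol from end to end of the path. At the saddle point C5-C8 measures 1.80 Å (bond order 0.53) and C7-O3 measures 2.59 Å (bond order 0.11). The 251 steps of its class, computed alike, have a median of 33% for how far the two forming bonds have come at the saddle point, and eight of ten lie between 26% and 44%; here it is 33% on the mean: this step lies inside that span. Up to a reaction energy of -30.8 kcal/mol, their median, these steps make up the more downhill half, with saddle points at a median of 28%; the other half at 39%: in this class the bonds have come less far at the saddle points of the more downhill steps; this step is of the more downhill half. Three classes computed alike, in the order of their median reaction energies, each with that median and with the median of how far the bonds have come at its saddle points: 65 steps of the kind a loss of carbon dioxide from a dioxazolone to an isocyanate (the Lossen type): -46.0 kcal/mol, 45%; this step's own class, 251 steps: -30.8 kcal/mol, 33%; 46 steps of the kind a 1,3-shift of a silyl group from nitrogen to oxygen: +9.2 kcal/mol, 51%. In 97 of every 100 steps of this step's class the bond that stands in C5-C8's place is further along at the saddle point than the one in C7-O3's, in 0 the other way round; in 3 the two are level or no call can be made; in this step C5-C8 is the further along. Within 11 points of the median of this step's class: there lie eight of ten or more of its steps, and so much a next step of the class has to allow for; less far the more downhill that next step is.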